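Student: What actually happens when this acid adds to this carbodiimide, and how hard is it?

Tutor: Which bonds change here, and do they all change in a single stage? Begin with the drawing: `C[N:6]=[C:3]=[N:8]c1ccc(Cl)cc1.C[C:7](=[O:2])[OH:1]>>C/[N:6]=[C:3](/[NH:8]c1ccc(Cl)cc1)[O:2][C:7](C)=[O:1]`.

The step drawn here, read from left to right, is an addition of a carboxylic acid to a carbodiimide over a ring of six, giving the O-acylisourea.

Partner A is `C[N:6]=[C:3]=[N:8]c1ccc(Cl)cc1`, which bears C3, N6 and N8, and partner B is `C[C:7](=[O:2])[OH:1]`, which bears O1, O2, C7 and H1.

Now read the two sides against each other. H1 sits on O1 on the left and on N8 on the right, so O1-H1 breaks and N8-H1 forms. C3, the carbon between N6 and N8, carries no oxygen on the left. On the right it carries O2, so C3-O2 forms. That makes two bonds that form and one that breaks. The drawing also rewrites bonds that stay in place: N8-C3 drops to a single bond, O2-C7 drops to a single bond, and C7-O1 rises to a double bond. As for the neighbours, N8 bears the chlorophenyl ring, N6 bears a methyl group, and C7 bears a methyl group. The proton arrives at the nitrogen that carries the ring.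

Several questions are open. How far has each bond come at the top of the path? Which partner gives up electrons? What does it cost to bend each partner into shape? How high is the climb, and where does the step end?

Take the geometry of the saddle point. The optimised structure has lengths of 1.22 Å for N8-H1 and 2.02 Å for C3-O2 and 1.26 Å for O1-H1 at the transition state. For scale, the reactant side has an O1-H1 distance of 1.00 Å at the reactant end of the path, and the product side has an N8-H1 distance of 1.02 Å at the product end of the path and a C3-O2 distance of 1.42 Å.

How far has each bond travelled? Here the charges are IAO charges and the bond orders are of Wiberg's kind, in the IAO basis, at B3LYP-D3(BJ)/def2-SVP. N8-H1 has made 53% of its change in bond order at the transition state, and O1-H1 has made 53% of its change in bond order. C3-O2 has made 30% of its change in bond order. Along the path N8-H1 and O1-H1 change together. At the transition state, C3-O2 is less advanced than N8-H1.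

Where does that place the saddle point between the two ends? On average the three forming and breaking bonds stand at 45% of their change in bond order at the transition state, and the transition state is central. To the opening question, the path has a single stage.

Which way does charge move? Partner A has given up 0.13 e of charge at the transition state, and partner B has taken up 0.13 e of charge at the transition state. And which pairing of frontier orbitals has the narrower gap? The gap from the HOMO of partner A to the LUMO of partner B at B3LYP-D3(BJ)/def2-SVP, 6.3 eV, is smaller than the gap from the HOMO of partner B to the LUMO of partner A at B3LYP-D3(BJ)/def2-SVP, 6.6 eV.

Now the energies. Unless the sentence names something else, read every energy as electronic energy at ωB97M-V/def2-TZVP on geometries from B3LYP-D3(BJ)/def2-SVP in the gas phase and every barrier as measured from the complex of the two partners. What does the bending cost each partner? The electronic distortion energy of partner B at B3LYP-D3(BJ)/def2-SVP in the gas phase, 30.3 kcal/mol, is larger than that of partner A, 16.7 kcal/mol. The contact between the bent partners comes out as an electronic interaction energy of -45.5 kcal/mol between the two distorted partners at the transition state at B3LYP-D3(BJ)/def2-SVP in the gas phase.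

How high is the climb, then? The calculation gives a 17.5 kcal/mol barrier in electronic energy above the complex of the two partners at ωB97M-V/def2-TZVP//B3LYP-D3(BJ)/def2-SVP in the gas phase.

And where does the step end? For the O-acylisourea, the calculation has a reaction energy that comes to -6.0 kcal/mol in electronic energy between the minima at the two ends of the path at ωB97M-V/def2-TZVP//B3LYP-D3(BJ)/def2-SVP in the gas phase.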